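`COC(=O)[N:5]=[N+:6]=[N-:2].COCC[C:8]#[CH:7]>>COCC[c:8]1[n:5](C(=O)OC)[n:6][n:2][cH:7]1`

`COC(=O)[N:5]=[N+:6]=[N-:2].c1cc(C[C:8]#[CH:7])co1>>COC(=O)[n:5]1[n:6][n:2][cH:7][c:8]1Cc1ccoc1`

Read from left to right, both reactions drawn here are of one class: each is a 1,3-dipolar cycloaddition of an azide to an alkyne.

The azide is the same molecule in the methoxymethyl member and the 3-furyl member: a chain of N5, N6 and N2, with a methyl ester group on N5 and N2 at the open end. The partner in each is a terminal alkyne, in which C7 carries a hydrogen and C8 carries a methylene group. In both reactions two bonds form, N5-C8 and N2-C7, and no bond breaks as drawn. The C8-C7 triple bond of the alkyne stands as a ring bond in each product. The one group that is changed sits on the methylene carbon. The methoxymethyl member has a methoxymethyl group there, a short ether chain that ends in a methyl group. The 3-furyl member has a 3-furyl group there, a furan ring of four carbons and one oxygen, bound through a ring carbon one atom removed from that oxygen. The methylene carbon is bonded to C8, an atom of the new N5-C8 bond, and the changed group stands one atom beyond it, outside the reacting atoms. Each product is a triazole, a ring of five atoms in the order N5, N6, N2, C7, C8. In this ring N5 bears the methyl ester group, C7 bears the hydrogen, and C8 bears the methylene carbon with the changed group.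

Electronic energy and the level B3LYP-D3(BJ)/def2-SVP apply to every barrier here; the zero of both barriers is the separated molecules; each structure is the one optimised in the gas phase, with the solvent model added by a single-point calculation; no lower barrier is named where the two lie within 1.0 kcal/mol.

The methoxymethyl member's barrier stands at 12.1 kcal/mol and the 3-furyl member's at 10.8 kcal/mol in the gas phase: the two lie 1.3 kcal/mol apart, and the 3-furyl member has the lower barrier.

The methoxymethyl member comes to a barrier of 13.7 kcal/mol in a conductor-like polarizable continuum model of toluene, the 3-furyl member to one of 12.7 kcal/mol; the gap, 1.0 kcal/mol, is too close to call.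

Between the gas phase and the conductor-like model of toluene the two barriers move by +1.6 kcal/mol (the methoxymethyl member) and +1.9 kcal/mol (the 3-furyl member); the gap between the two, counted as the 3-furyl member's barrier less the methoxymethyl member's, changes from -1.3 kcal/mol to -1.0 kcal/mol, by 0.3 kcal/mol.

With 420 pairs of 327 reactions of this class counted, a barrier's move has a median size of 1.2 kcal/mol, a gap's move one of 0.2 kcal/mol, and eight of ten gaps move by no more than 0.5 kcal/mol; 226 of the pairs have a gap that is called in the gas phase: in the conductor-like model of toluene the order is kept in 201 of these, turned round in none and too close to call in 25; the count takes in this pair too.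

Turning to a further pair of the class, the estimate of the gap in the conductor-like model of toluene is the gap in the gas phase, to within 0.5 kcal/mol in eight cases of ten; the barriers themselves move at least twice as far: 1.2 kcal/mol in the median against 0.2 kcal/mol; these numbers are on the change of medium alone, not on how true the continuum model is.

Here the gap moves by 0.3 kcal/mol, which is within the allowance of 0.5 kcal/mol; the pair's order, called in the gas phase, comes too close to call in the conductor-like model of toluene.

How often such an estimate holds was counted on some computed cases of the class; for further cases it may hold less often.

On the same geometries the more reliable ωB97M-V/def2-TZVP gives gas-phase barriers of 19.8 kcal/mol for the methoxymethyl member and 18.5 kcal/mol for the 3-furyl member.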